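Reacting atoms first, straight off the drawing: `C[C:5]1=[CH:2][CH2:9][C:7](c2ccco2)=[CH:3][CH2:8]1>>C[c:5]1[cH:2][cH:9][c:7](-c2ccco2)[cH:3][cH:8]1.[H][H]`.

As drawn, from left to right, this step is a loss of dihydrogen from a cyclohexa-1,4-diene to an arene.

The reacting carbons are C9 and C8, the two methylene carbons of the diene, and they stand opposite each other across the ring. The furan ring sits on C7, right next to C9, joined through its carbon beside the ring oxygen. The methyl group sits on C5, right next to C8. C2 and C3 each carry one hydrogen. The left side is one molecule, the diene `C[C:5]1=[CH:2][CH2:9][C:7](c2ccco2)=[CH:3][CH2:8]1`, with a ring of six carbons. The right side is two molecules: the arene `C[c:5]1[cH:2][cH:9][c:7](-c2ccco2)[cH:3][cH:8]1`, a benzene ring with the methyl group and the furan ring opposite each other, and dihydrogen `[H][H]`. New on the product side is H9-H8, the one bond of dihydrogen. Gone from the reactant side are C9-H9 and C8-H8, one bond at each methylene carbon. C9-C2, C9-C7, C5-C8 and C8-C3 are drawn single in the diene and gain double-bond character in the arene. C2-C5 and C3-C7 are drawn double in the diene and aromatic in the arene.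

Everything here is at B3LYP-D3(BJ)/def2-SVP in the gas phase, the geometries and harmonic frequencies too; the two reaction energies told here are taken between the separate, relaxed molecules of the two sides, as the product side's energy less the reactant side's; the class is one in which one molecule becomes two; free energies are for ideal gases at 298.15 K, each species at 1 atm. This step's reaction energy: 0.9 kcal/mol in electronic energy, -14.3 kcal/mol in free energy; the correction is -15.2 kcal/mol. One molecule ends as two, so vibration has turned into free motion: the entropy term alone comes to -9.5 kcal/mol; zero-point energy and thermal enthalpy make up the other -5.7 kcal/mol of the correction. For the 8,144 computed steps of whatever class in which one molecule becomes two, the largest with 24 non-hydrogen atoms, the corrections centre on a median of -15.1 kcal/mol, with four in five between -17.1 kcal/mol and -13.3 kcal/mol; without a class to go by, the estimate is the electronic reaction energy less 15.1 kcal/mol, give or take 2.0 kcal/mol. That margin comes from the steps counted, most of which lose a small molecule, and does not hold for every class: many steps that split a molecule take off about 18 kcal/mol. Within the class, over 117 counted steps, the correction has its median at -13.8 kcal/mol; -15.3 kcal/mol to -13.3 kcal/mol holds four of five; this step's own correction lies inside that range. On a further step of the class the estimate of the reaction energy in free energy is its electronic reaction energy less 13.8 kcal/mol, give or take 1.5 kcal/mol, that range's farthest reach from its median; neither margin says how accurate a reaction energy is at this level: each measures the spread of the correction. On this step the coarser rule gives -14.2 kcal/mol against -14.3 kcal/mol computed: 0.1 kcal/mol apart, inside the coarser rule's margin of 2.0 kcal/mol. The class's rule yields 0.9 kcal/mol less 13.8 kcal/mol, that is -12.9 kcal/mol, and leaves 1.4 kcal/mol to the computed -14.3 kcal/mol: inside the class's margin of 1.5 kcal/mol; on this step the rule by the count of molecules is the closer of the two.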